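Which bonds have to be made and broken in `COC[C@@H:4](C)[CH2:1][N+:9](C)(C)[O-:6]>>COC[C:4](C)=[CH2:1].C[N:9](C)[OH:6]`? H4-O6 forms, H4-C4 breaks and C1-N9 breaks, and C4-C1 rises to a double bond. That makes one new bond, two lost bonds and one bond that gains order, all within a single molecule.

Now read the reactant, `COC[C@@H:4](C)[CH2:1][N+:9](C)(C)[O-:6]`, atom by atom. What is bonded to C4? Four different groups: H4, a methyl group, a methoxymethyl group and C1, and the drawing marks C4 as a stereocentre. C1 is a methylene carbon that joins C4 to N9. N9 carries two methyl groups and O6, with a formal plus charge on N9 and a formal minus charge on O6, so this is an amine oxide.

Where does O6 get its hydrogen? From C4, whose single hydrogen is H4. Trace the chain O6, N9, C1, C4, H4: each atom is bonded to the next in the reactant, and the two ends of that chain are the atoms that become bonded. No second reagent appears in the reaction: one molecule goes in and two come out.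

What comes out? Cut C1-N9 and the nitrogen leaves with its two methyl groups and O6. O6 now holds the former H4, which gives `C[N:9](C)[OH:6]`, and the formal charges on N9 and O6 are gone. The carbon part is `[CH2:1]=[C:4](C)COC`. Count the bonds at C1 for yourself: in the reactant it has two hydrogens, C4 and N9; in the alkene it has two hydrogens and a double bond to C4. C4 keeps its methyl group and its methoxymethyl group, and it is a stereocentre no longer. The ether oxygen keeps both its bonds, and the nitrogen stays bonded to O6 throughout.

How high is the barrier to all of this?

Each number in a solvent rests on single points at the gas-phase geometries, in electronic energy at B3LYP-D3(BJ)/def2-SVP, and is set against the gas phase; the barrier is counted from the minimum at the reactant end of the path; up to 0.5 kcal/mol counts as about the same.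

The calculation finds for this step a barrier of 18.9 kcal/mol in the gas phase.

In acetonitrile the conductor-like model raises the barrier by 4.5 kcal/mol and SMD raises it by 3.6 kcal/mol.

In toluene the conductor-like model raises the barrier by 2.4 kcal/mol and SMD raises it by 1.5 kcal/mol.

In the conductor-like model the barrier comes out 2.1 kcal/mol higher in acetonitrile than in toluene.

The charges are IAO charges.

The named atoms, as drawn, are C1, C4, N9, O6 and H4: H4-O6 forms, H4-C4 and C1-N9 break, and C4-C1 rises to a double bond.

At the transition state the named atoms bear 0.22 e less charge, signs aside, than at the reactant end of the path.

Take 100 steps computed alike whose named atoms bear over 0.10 e less charge, signs aside, at the transition state: acetonitrile in the conductor-like model lowers the barrier in 31 of them, leaves it about the same in 36 and raises it in 33; this step is among the 33 with the higher barrier; in SMD acetonitrile raises this step's barrier. On the same geometries the more reliable ωB97M-V/def2-TZVP gives this step a gas-phase barrier of 26.6 kcal/mol.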